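`C[CH2:7][C@@H:2](CC=O)[N+:3](C)(C)[O-:1]`

Look at C2 to begin with. It carries a nitrogen, N3, which holds two methyl groups and an oxygen, O1, so N3 bears a formal plus charge and O1 a formal minus charge. C2 also carries a methylene group that leads on to an aldehyde group. Next door stands C7, with a methyl group and, among its hydrogens, H7. What becomes of these atoms? Here is the step as drawn: `C[CH2:7][C@@H:2](CC=O)[N+:3](C)(C)[O-:1]>>C/[CH:7]=[CH:2]\CC=O.C[N:3](C)[OH:1]`.

The step drawn here, read from left to right, is a Cope elimination.

Which bonds must change? Read the two sides against each other. The H7-O1 bond forms. The H7-C7 bond breaks, and so does the C2-N3 bond. That is one bond formed and two broken, and the nitrogen leaves the carbon chain as `CN(C)O`. The C7-C2 bond rises to a double bond, and the carbon chain ends up as `C/C=C\CC=O`, with its aldehyde group still in place.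

The calculation located the saddle point and the minima on both sides at B3LYP-D3(BJ)/def2-SVP in gas phase. Every other level here is a single point on those same structures. So you have three questions to keep in mind. How high is the barrier for this step? How far does that number differ from level to level? And what energy lies between the two sides?

What follows is electronic energy at B3LYP-D3(BJ)/def2-SVP in the gas phase, with each barrier counted from the reactant at its lowest located minimum, wherever nothing else is named.

Take the shifts one level at a time. For this saddle point, set against B3LYP-D3(BJ)/def2-SVP, B3LYP/6-31G(d)//B3LYP-D3(BJ)/def2-SVP raises the barrier, counted from the reactant at its lowest located minimum, by 3.1 kcal/mol; both barriers are in electronic energy in the gas phase. Next, keep the structures and change the basis set: set against B3LYP-D3(BJ)/def2-SVP, B3LYP-D3(BJ)/def2-TZVP//B3LYP-D3(BJ)/def2-SVP raises the barrier, counted from the reactant at its lowest located minimum, by 2.8 kcal/mol; both barriers are in electronic energy in the gas phase. What about a different functional and a different basis set at once? Here, set against B3LYP-D3(BJ)/def2-SVP, M06-2X/6-31G(d)//B3LYP-D3(BJ)/def2-SVP raises the barrier, counted from the reactant at its lowest located minimum, by 9.7 kcal/mol; both barriers are in electronic energy in the gas phase. Two further levels remain. On one of them, set against B3LYP-D3(BJ)/def2-SVP, ωB97M-V/def2-TZVP//B3LYP-D3(BJ)/def2-SVP raises the barrier, counted from the reactant at its lowest located minimum, by 9.7 kcal/mol; both barriers are in electronic energy in the gas phase. On the other, set against B3LYP-D3(BJ)/def2-SVP, ωB97X-D/def2-TZVP//B3LYP-D3(BJ)/def2-SVP raises the barrier, counted from the reactant at its lowest located minimum, by 7.6 kcal/mol; both barriers are in electronic energy in the gas phase.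

Now for the barriers themselves, in the same order of levels. How high does each one stand? In the calculation, keeping the structures of the saddle point and of the minima on both sides as B3LYP-D3(BJ)/def2-SVP gave them, the barrier in electronic energy above the reactant at its lowest located minimum in the gas phase is 18.1 kcal/mol at B3LYP-D3(BJ)/def2-SVP, 21.2 kcal/mol at B3LYP/6-31G(d), 20.9 kcal/mol at B3LYP-D3(BJ)/def2-TZVP, 27.8 kcal/mol at M06-2X/6-31G(d), 27.8 kcal/mol at ωB97M-V/def2-TZVP and 25.7 kcal/mol at ωB97X-D/def2-TZVP.

Now turn to the energy between the two sides of the step, with the products apart from each other. The calculation gives a 7.3 kcal/mol reaction energy at B3LYP-D3(BJ)/def2-SVP in the gas phase, in electronic energy, between the separate, relaxed molecules of the two sides, alongside a 1.3 kcal/mol reaction energy at B3LYP/6-31G(d)//B3LYP-D3(BJ)/def2-SVP in the gas phase, in electronic energy, between the separate, relaxed molecules of the two sides. Next in line are a 3.9 kcal/mol reaction energy at B3LYP-D3(BJ)/def2-TZVP//B3LYP-D3(BJ)/def2-SVP in the gas phase, in electronic energy, between the separate, relaxed molecules of the two sides and a 12.0 kcal/mol reaction energy at M06-2X/6-31G(d)//B3LYP-D3(BJ)/def2-SVP in the gas phase, in electronic energy, between the separate, relaxed molecules of the two sides. The two remaining levels give a 7.2 kcal/mol reaction energy at ωB97M-V/def2-TZVP//B3LYP-D3(BJ)/def2-SVP in the gas phase, in electronic energy, between the separate, relaxed molecules of the two sides and a 6.6 kcal/mol reaction energy at ωB97X-D/def2-TZVP//B3LYP-D3(BJ)/def2-SVP in the gas phase, in electronic energy, between the separate, relaxed molecules of the two sides.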